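`C=[CH:7][N:1](C)C[C:2](N)=[O:3]`

Two bonds have to be made, N1-C2 and C7-O3, and one has to be broken, N1-C7. The reactant `C=[CH:7][N:1](C)C[C:2](N)=[O:3]` carries on its amine nitrogen N1 a vinyl group, attached through C7, a methyl group and a methylene group; the methylene carbon leads on to the primary amide, whose carbonyl carbon is C2 and whose carbonyl oxygen is O3. In the product `C=[CH:7][O:3][C@:2]1(N)C[N:1]1C` the vinyl group stands on O3, and N1 is joined to C2. N1, the methylene carbon and C2 then make up a three-membered ring, and C2 bears four single bonds: to N1, to O3, to the methylene carbon and to the amino group. The carbonyl bond C2-O3 drops to a single bond. In sum, the vinyl carbon C7 moves from nitrogen to oxygen while the nitrogen closes onto the carbonyl carbon. The reacting atoms N1, C2, O3 and C7 form a ring of four atoms at the transition state.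

The drawn structures leave several things open. Do the three bonds change in one stage or in several? Which of them moves ahead of the others? Where on the path does the transition state lie, and how high is it?

Two conventions are needed to follow the path. For the bonds, the bond orders are of Wiberg's kind, in the IAO basis. For the energies, the level is B3LYP-D3(BJ)/def2-SVP in the gas phase and the energies are given in electronic energy, unless something else is named; a barrier is counted from the minimum at the reactant end of the path.

The place to begin is near the reactant end, with attention on the distance between the amine nitrogen and the carbonyl carbon, on the gap between the vinyl carbon and the oxygen, and on the bond that still holds the vinyl group to nitrogen. The calculation finds that at 24% of the stretch of the path in which the bonds change the electronic energy at B3LYP-D3(BJ)/def2-SVP in the gas phase is 55.3 kcal/mol above the minimum at the reactant end of the path, with N1-C2 at 1.81 Å (bond order 0.29), C7-O3 at 2.17 Å (0.06), N1-C7 at 1.46 Å (0.99).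

The next matter is the sequence of the ring closure and the vinyl transfer. Along the path the bonds change in one stage. Within it, along the path C7-O3 lags behind N1-C2, and along the path N1-C7 lags behind N1-C2. The midpoints of the individual changes locate this on the path: N1-C2 reaches half of its change at 39% of the stretch of the path in which the bonds change, C7-O3 reaches half of its change at 59% of that stretch, and N1-C7 reaches half of its change at 63% of that stretch.

Now the saddle point can be placed among these marks. In the computed path the transition state comes at 61% of that stretch, and judged by how far the bond changes have come, the transition state is central. The height of the four-membered arrangement of reacting atoms comes out as a barrier of 94.8 kcal/mol in electronic energy above the minimum at the reactant end of the path at B3LYP-D3(BJ)/def2-SVP in the gas phase. A single-point energy on the same geometry yields a barrier of 89.9 kcal/mol in electronic energy above the minimum at the reactant end of the path at ωB97M-V/def2-TZVP//B3LYP-D3(BJ)/def2-SVP in the gas phase.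

What remains is the product end of the stretch, where the questions are how the two new bonds stand, how far the vinyl carbon has moved away from nitrogen, and what energy the molecule has there. Close to that end, at 99% of the stretch of the path in which the bonds change the electronic energy at B3LYP-D3(BJ)/def2-SVP in the gas phase is 64.3 kcal/mol above the minimum at the reactant end of the path, with N1-C2 at 1.42 Å (bond order 0.94), C7-O3 at 1.41 Å (0.97), N1-C7 at 2.19 Å (0.07).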